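Notes to self on the methylene nitrone plus enal addition. On seeing the structures, the forecaster thought of a ring closure in which nothing but pi components would have to give way. The reaction as drawn is `C=CC[N+:3](=[CH2:7])[O-:1].C/[CH:4]=[CH:5]/C=O>>C=CC[N:3]1[CH2:7][C@H:5](C=O)[C@@H:4](C)[O:1]1`. Naming first: partner A is `C=CC[N+:3](=[CH2:7])[O-:1]`, which bears O1, N3 and C7, and partner B is `C/[CH:4]=[CH:5]/C=O`, which bears C4 and C5. Reading the drawing, C7-C5 forms and O1-C4 forms, and with N3 these atoms end up in the five-membered ring of the product `C=CC[N:3]1[CH2:7][C@H:5](C=O)[C@@H:4](C)[O:1]1`. The allyl group stays on N3, the aldehyde group stays on C5 and the methyl group stays on C4.

How the forecast went. The forecaster reasoned that the aldehyde group would pull electrons out of the alkene and polarise it. It reasoned that C4 would then be the electrophilic end, and that C5 would be the carbon where negative charge collects. The forecaster pictured O1 as the nucleophilic end of the nitrone, so that the O1-C4 pairing would go with the natural polarity. C7 was thought to be the electrophilic carbon that would meet the carbon gaining charge. Both contacts should therefore have a reason to develop, and the forecaster expected a fairly even pair of forming bonds. The forecaster argued that the carbon-carbon contact would be the shorter of the two at the saddle point, and that the carbon-oxygen contact would be somewhat longer.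

On the energy, the forecaster judged that the methylene carbon of the nitrone would be easy to reach and that the methyl group would matter little. The climb should then sit toward the easier side for additions of this kind. On the look of the saddle point, the forecaster reasoned that the new bonds would still be long while charge and geometry would already have moved. From that it guessed a central transition state.

Now the calculation, geometry first. The transition state is the exo one, with the aldehyde carbonyl group s-trans to the reacting double bond beside it and the reacting atoms in a ring of five atoms, and it has a single imaginary frequency of 383i cm-1. The optimised saddle point has C7-C5 at 2.25 Å at the transition state. For this carbon-carbon contact, the forecast of 2.20 Å for C7-C5 was 0.05 Å too short, which counts as a hit. The other contact comes out as O1-C4 at 1.98 Å. The forecast of 2.28 Å for O1-C4 was 0.30 Å too long. For reference when I look at these again, the finished ring has C7-C5 at 1.55 Å at the product end of the path and O1-C4 at 1.45 Å.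

Next question: how high is the climb? Convention for these notes: energies are given in electronic energy at ωB97M-V/def2-TZVP//B3LYP-D3(BJ)/def2-SVP in the gas phase, unless something else is named, and a barrier is counted from the separated molecules. At the level of the geometry there is a barrier of 4.7 kcal/mol in electronic energy above the separated molecules at B3LYP-D3(BJ)/def2-SVP in the gas phase. That number can be split into parts: the 14.7 kcal/mol of electronic energy to distort partner A, the 11.1 kcal/mol of electronic energy to distort partner B and the electronic interaction energy of -21.1 kcal/mol between them add up to the barrier of 4.7 kcal/mol in electronic energy above the separated molecules at B3LYP-D3(BJ)/def2-SVP in the gas phase. The value I want to remember is a barrier of 9.0 kcal/mol in electronic energy above the separated molecules at ωB97M-V/def2-TZVP//B3LYP-D3(BJ)/def2-SVP in the gas phase. As to that height, the blind forecast of 14.0 kcal/mol for the barrier in electronic energy above the separated molecules at ωB97M-V/def2-TZVP//B3LYP-D3(BJ)/def2-SVP in the gas phase was 5.0 kcal/mol too high. Beyond the saddle point the ring closure ends with a reaction energy of -32.3 kcal/mol in electronic energy between the separate, relaxed molecules of the two sides at ωB97M-V/def2-TZVP//B3LYP-D3(BJ)/def2-SVP in the gas phase.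

Last question: how far have the bonds come at the saddle point? A note on definitions: bond orders are Wiberg bond orders in the IAO basis and charges are IAO charges, at B3LYP-D3(BJ)/def2-SVP. Bond by bond, C7-C5 stands at 35% of its change in bond order at the transition state, and O1-C4 stands at 44% of its change in bond order. Averaged, the two forming bonds have made 40% of their change in bond order on average. The structure also shows a synchronicity of 0.89 at the transition state, and along the path the bonds change in one stage. The charge moved between the fragments is worth noting too: partner A has given up 0.07 e of charge at the transition state. Where that places the saddle point on the path: the blind forecast that the transition state would be central does not hold: this is an early transition state.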